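`[F:2][C:8][F:3].CC(C)(c1ccccc1)[C:1]#[CH:9]>>CC(C)(c1ccccc1)[C:1]1=[CH:9][C:8]1([F:2])[F:3]`

`[F:2][C:8][F:3].CCC(C)(C)[C:1]#[CH:9]>>CCC(C)(C)[C:1]1=[CH:9][C:8]1([F:2])[F:3]`

As drawn, from left to right, either reaction is an addition of a singlet carbene to an alkyne (a cyclopropene forms).

The single change between the two structures lies in one substituent of the alkyne: the phenyl member carries a phenyl group where the ethyl member carries an ethyl group. That group stands on a quaternary carbon, which also bears two methyl groups and is bonded to C1. The changed group therefore sits on the carbon next to C1, and that carbon itself neither gains nor loses a bond. The phenyl group is attached to it through one carbon of its six-membered ring, the ethyl group through its methylene end. Everything else is common to both members. One partner is difluorocarbene, whose carbon C8 holds F2 and F3. The other partner is a terminal alkyne, with C1 as its inner carbon and C9 as the end carbon bearing hydrogen. Two bonds form: C8-C9 and C8-C1. No bond breaks as drawn; C9-C1, a triple bond in the alkyne, stands as a double bond in the product. Each product is a cyclopropene. Its ring holds C1, C9 and C8: C8 carries both fluorines, C9 keeps its hydrogen, and C1 carries the quaternary carbon.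

The two barriers have the same kind of zero: the separated molecules; the geometries come from B3LYP-D3(BJ)/def2-SVP for both levels; no lower barrier is named where the two lie within 1.0 kcal/mol; the kind of energy and the medium stay the same throughout: electronic energy, in the gas phase.

The phenyl member's barrier stands at 5.7 kcal/mol and the ethyl member's at 4.2 kcal/mol at B3LYP-D3(BJ)/def2-SVP: the two lie 1.5 kcal/mol apart, and the ethyl member has the lower barrier.

For the phenyl member the barrier at B3LYP-D3(BJ)/def2-TZVP is 8.5 kcal/mol, for the ethyl member it is 7.4 kcal/mol; between the two lies a gap of 1.1 kcal/mol, the ethyl member being the lower.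

From B3LYP-D3(BJ)/def2-SVP to B3LYP-D3(BJ)/def2-TZVP the phenyl member's barrier moves by +2.8 kcal/mol and the ethyl member's by +3.2 kcal/mol; with its sign, as the ethyl member's barrier less the phenyl member's, the gap reads -1.5 kcal/mol and then -1.1 kcal/mol: a move of 0.4 kcal/mol.

Across 79 counted pairs of 36 reactions in this class, a single barrier moves by a median of 2.9 kcal/mol, the gap of a pair by a median of 0.3 kcal/mol, signs left aside; eight of ten gaps stay within 0.7 kcal/mol; of the 33 pairs whose gap is called at B3LYP-D3(BJ)/def2-SVP, the order at B3LYP-D3(BJ)/def2-TZVP is the same in 17, the reverse in none and too close to call in 16; this pair is among those counted.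

With a further pair of the class in view, what the gap is at B3LYP-D3(BJ)/def2-SVP serves as the estimate at B3LYP-D3(BJ)/def2-TZVP, and eight of ten stay within 0.7 kcal/mol of that; against a gap's 0.3 kcal/mol, a barrier's own median move is 2.9 kcal/mol: twice as much or more; the 0.7 kcal/mol comes from the spread of the gaps' moves and says nothing of the error of either level.

This pair's gap moves by 0.4 kcal/mol, within the allowance of 0.7 kcal/mol; the ethyl member has the lower barrier at B3LYP-D3(BJ)/def2-SVP and at B3LYP-D3(BJ)/def2-TZVP alike: the order holds.

How often such an estimate holds was counted on some computed cases of the class; for further cases it may hold less often.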